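The methoxy member: `CO[C:10]1=[C:9](C)[C@@:11]2(F)[C:5](=O)[O:6][C@@H:3]1[CH:4]=[CH:2]2>>O=[C:5]=[O:6].CO[c:10]1[cH:3][cH:4][cH:2][c:11](F)[c:9]1C`

The bromo member: `C[C:9]1=[C:10](Br)[C@H:3]2[O:6][C:5](=O)[C@:11]1(F)[CH:2]=[CH:4]2>>O=[C:5]=[O:6].C[c:9]1[c:11](F)[cH:2][cH:4][cH:3][c:10]1Br`

The pair shown is made of two reactions of a single class: each time, from left to right as drawn, a retro-Diels-Alder loss of carbon dioxide from the bicyclic adduct of a 2-pyrone and an alkyne.

Same in both members: the left-hand side is one molecule, a bicycle with bridgeheads C3 and C11. Three bridges join them: C4 and C2, C10 and C9, and the ester unit of O6 and C5. C11 carries fluorine, C9 a methyl group. The right-hand side is two molecules: carbon dioxide, made of C5, O6 and the carbonyl oxygen on C5, and a benzene ring built from C3, C4, C2, C11, C9 and C10.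

Two bonds are gone, C11-C5 and C3-O6, and no new connection between atoms appears. O6-C5 rises to a double bond. C11-C2, C11-C9, C4-C3 and C3-C10 gain double-bond character. C2-C4 and C9-C10, drawn double on the left-hand side, end up as bonds of the benzene ring.

The one changed group sits on C10: a methoxy group, bound through its oxygen, in the methoxy member, and a bromine atom in the bromo member. C10 is on neither bond that breaks. On the left-hand side it is next to C3, which loses O6, and C9 stands between it and C11, which loses C5. On the right-hand side the group is on C10 of the benzene ring, next to C3.

Right-hand side less left-hand side, taken between the separate, relaxed molecules of the two sides: that is either member's reaction energy; a difference of 1.0 kcal/mol or less is too close to call; above that, the lower reaction energy is the more negative or less positive one; the same structures, those optimised at B3LYP-D3(BJ)/def2-SVP, are used at both levels; gas phase and electronic energy are common to the four reaction energies.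

At M06-2X/def2-TZVP, -52.7 kcal/mol is computed as the reaction energy of the methoxy member, -49.0 kcal/mol as that of the bromo member; the difference comes to 3.7 kcal/mol, and the lower value belongs to the methoxy member.

For the reaction energy at ωB97M-V/def2-TZVP the calculation returns -49.7 kcal/mol for the methoxy member and -46.3 kcal/mol for the bromo member; the difference comes to 3.4 kcal/mol, and the lower value belongs to the methoxy member.

On paper, the bromo member's reaction forwards and the methoxy member's backwards add up to an exchange, whose energy is the bromo member's reaction energy less the methoxy member's.

On going from M06-2X/def2-TZVP to ωB97M-V/def2-TZVP the reaction energy of the methoxy member shifts by +3.0 kcal/mol, the one of the bromo member by +2.7 kcal/mol: the difference goes from +3.7 kcal/mol to +3.4 kcal/mol, a change of 0.3 kcal/mol.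

The count for this class covers 329 pairs built from 247 reactions: a reaction energy shifts by 2.7 kcal/mol in the median, a difference by 0.2 kcal/mol (sizes only); eight in ten differences change by 0.3 kcal/mol at most; ranking is possible at M06-2X/def2-TZVP for 245 pairs: at ωB97M-V/def2-TZVP the ranking comes out the same in 231, opposite in none, too close to call in 14; this pair was itself counted for the class.

If a further pair from the class is to be judged, estimate the difference at ωB97M-V/def2-TZVP by the one at M06-2X/def2-TZVP; eight times out of ten the two lie within 0.3 kcal/mol; the ranking is kept in 231 of 245 ranked pairs; single reaction energies are shifted at least twice as much, 2.7 kcal/mol against 0.2 kcal/mol in the median; the counts compare one setting with the other and give no verdict on either level.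

For this pair the rule is off by 0.3 kcal/mol, a miss within the 0.3 kcal/mol that covers eight pairs in ten; the ranking is the same both times: the methoxy member lies lower at M06-2X/def2-TZVP and at ωB97M-V/def2-TZVP.

How often such an estimate holds was counted on some computed cases of the class; for further cases it may hold less often.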